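`CC(C)/[N:1]=[C:4](\C)[O:3][c:5]1ccccc1`

A new bond C5-N1 has to be made and the bond C5-O3 has to be broken in `CC(C)/[N:1]=[C:4](\C)[O:3][c:5]1ccccc1>>CC(C)[N:1]([C:4](C)=[O:3])[c:5]1ccccc1`. As drawn, from left to right, this step is a Chapman rearrangement.

Read the two sides atom by atom. On the left, in `C/[C:4](=[N:1]\C(C)C)[O:3][c:5]1ccccc1`, the phenyl ring is held through its carbon C5 by O3, O3 is joined to C4, C4 carries a methyl group, and N1, with its isopropyl group, is doubly bonded to C4. On the right, in `C[C:4](=[O:3])[N:1]([c:5]1ccccc1)C(C)C`, the same ring is bonded to N1, which now carries three groups: the ring, the isopropyl group and the carbon C4. O3 has stayed on C4. Across the step O3-C4 rises to a double bond and C4-N1 drops to a single bond. The ring carbon C5 therefore changes partner from O3 to N1, while O3, C4 and N1 remain one chain. The methyl group on C4 and the isopropyl group on N1 are drawn alike on both sides, and the five other carbons of the ring keep their bonds.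

Numbers have to take over from the drawing now. Unless something else is named, an energy here is an electronic energy at B3LYP-D3(BJ)/def2-SVP in the gas phase, and a barrier is counted from the minimum at the reactant end of the path. By bond order is meant the Wiberg bond order in the IAO basis, by charge the IAO charge. How far does C5 stand from N1 and from O3 near the start of the stretch in which these bonds change? In the calculation, at 1% of the stretch of the path in which the bonds change the electronic energy at B3LYP-D3(BJ)/def2-SVP in the gas phase is 18.7 kcal/mol above the minimum at the reactant end of the path, with C5-N1 at 2.24 Å (bond order 0.06), C5-O3 at 1.43 Å (0.93).

The atoms to watch next are C5, O3 and N1 at the top of the path. How high is the climb from the left-hand structure to that top? The calculation finds a barrier in electronic energy above the minimum at the reactant end of the path at B3LYP-D3(BJ)/def2-SVP in the gas phase that comes to 40.7 kcal/mol. Beside it stands a barrier in electronic energy above the minimum at the reactant end of the path at ωB97M-V/def2-TZVP//B3LYP-D3(BJ)/def2-SVP in the gas phase that comes to 41.2 kcal/mol.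

Where does the transition state lie? The transition state comes at 48% of the stretch of the path in which the bonds change. Judged by how far the bond changes have come at the transition state, 47% on average (under 40% early, over 60% late), the transition state is central; the per cent of the stretch says where it lies on the way, which is another measure. The path runs in one stage.

The ring carbon C5 remains the atom to watch. What is left of C5-O3 towards the close of the stretch, and what has C5-N1 become there? On the computed path, at 96% of the stretch of the path in which the bonds change the electronic energy at B3LYP-D3(BJ)/def2-SVP in the gas phase is 8.5 kcal/mol above the minimum at the reactant end of the path, with C5-N1 at 1.52 Å (bond order 0.93), C5-O3 at 2.15 Å (0.07). At 96% of that stretch the path is not yet at its end: the energy there lies 25.3 kcal/mol above the minimum at the product end of the path. The calculation gives a reaction energy of -16.8 kcal/mol in electronic energy between the minima at the two ends of the path at B3LYP-D3(BJ)/def2-SVP in the gas phase.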